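Here are the bonds to make and break, by their labels, in `[H]/N=[C:5](C)/[CH:3]=[C:7](/C)[O:8]C>>[H]/N=[C:5](\C)[O:8]C.C[C:7]#[CH:3]`: C5-O8 forms, C5-C3 breaks, C7-O8 breaks, and C7-C3 rises to a triple bond. The steps classed with this one are steps that start from one molecule, taken from a public data set and computed anew; they share one pattern of bonds with it: a carbon-oxygen bond forms, a carbon-carbon bond breaks, a carbon-oxygen bond breaks and a carbon-carbon double bond becomes a triple bond. Of a structure only the changing bonds, and which of them have an atom in common, decide on membership; 10 non-hydrogen atoms is the largest member's size.

What do you have in front of you? You have one open-chain molecule, and the best way to read it is atom by atom along the chain. What stands at C5? It bears a methyl group, a single bond to C3, and a double bond to a nitrogen that carries one hydrogen. C3 carries one hydrogen and has its double bond to C7. And C7? It bears a methyl group and O8, and O8 carries a methyl group of its own, which makes a methoxy group on C7. Count along the chain and you find O8 and C5 three bonds apart. At the saddle point, the reacting atoms C5, C3, C7 and O8 form a ring of four atoms. What comes out? Two molecules come out. In one, the new bond is C5-O8: C5 now bears the methoxy group where it had C3. The other is propyne, with its new triple bond: C7 now bears a methyl group and C3 a hydrogen.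

Electronic energies in the gas phase, barriers from the minimum at the reactant end of the path; both levels on geometries from B3LYP-D3(BJ)/def2-SVP. From B3LYP/def2-SVP to B3LYP-D3(BJ)/def2-SVP this step's barrier goes from 94.4 kcal/mol to 93.4 kcal/mol: by -1.0 kcal/mol. In its class, 87 steps computed alike, the same change comes to +0.1 kcal/mol in the median and to between -0.6 kcal/mol and +0.7 kcal/mol in eight of ten: this step lies under the lower end of that span. The class's median move is small, +0.1 kcal/mol, so it is the allowance that counts; for a next step of this class computed alike, add the class's median to its barrier at B3LYP/def2-SVP and allow 0.7 kcal/mol either way for the barrier at B3LYP-D3(BJ)/def2-SVP: of the steps counted, eight of ten or more bear that out. If nothing is added, this step's barrier at B3LYP/def2-SVP is 1.0 kcal/mol off the one at B3LYP-D3(BJ)/def2-SVP; the sum with the median, 94.5 kcal/mol, is 1.1 kcal/mol off, outside the allowance; here the barrier at B3LYP/def2-SVP taken as it is lies nearer than the sum. This step is one of the 87 steps counted.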